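Study notes, one step to keep straight: `C1C[C:5]([CH3:6])=[C:9]([C:7](C2CC2)=[O:8])C1>>C1C[C:5](=[CH2:6])/[C:9](=[C:7](/C2CC2)[OH:8])C1`.

The forecaster mistakenly thought that the methyl hydrogen H6 was not acidic in any meaningful sense, and that H6-C6 would be a strong, unactivated bond to break; in fact H6 is an allylic γ hydrogen of an enone, so it is vinylogously acidic and its bond is activated.

The step drawn here, read from left to right, is a [1,5] sigmatropic shift of hydrogen from a methyl group, cis to the carbonyl group, to the oxygen of an enone or enal, giving a dienol.

Reading the drawing for myself: the ring has five members and carries the double bond C5-C9. C5 bears the methyl carbon C6. C9 bears the carbonyl carbon C7, and C7 holds O8 and a cyclopropyl group. H6 moves from C6 to O8, so H6-C6 breaks and H6-O8 forms. C6-C5 rises to a double bond, C5-C9 drops to a single bond, C9-C7 rises to a double bond, and C7-O8 drops to a single bond.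

Back to the forecast. The forecaster reasoned that the dienol would be considerably less stable than the conjugated ketone, so the step should run uphill. It expected the hydrogen to sit closer to oxygen than to carbon at the saddle point, with H6-C6 already well stretched. The forecaster argued that the loss of carbonyl conjugation would push the barrier higher. It thought that the cyclopropyl group would offer little help, being outside the shifting framework. The forecaster concluded with a figure for the barrier, a distance each for H6-C6 and H6-O8, and a late transition state.

Now the calculation, starting with the convention for everything below. The setting, unless another is named: free energy (harmonic, 1 M), ωB97M-V/def2-TZVP//B3LYP-D3(BJ)/def2-SVP, the gas phase, with a barrier measured from the reactant at its lowest located minimum.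

First question, how high is the climb? The calculation gives a barrier of 31.2 kcal/mol at ωB97M-V/def2-TZVP//B3LYP-D3(BJ)/def2-SVP in the gas phase, in free energy (harmonic, 1 M), above the reactant at its lowest located minimum. The blind forecast of 40.0 kcal/mol for the barrier in free energy (harmonic, 1 M) above the reactant at its lowest located minimum at ωB97M-V/def2-TZVP//B3LYP-D3(BJ)/def2-SVP in the gas phase proved 8.8 kcal/mol too high. For the step as a whole, end to end, there is a reaction energy of 16.2 kcal/mol at ωB97M-V/def2-TZVP//B3LYP-D3(BJ)/def2-SVP in the gas phase, in free energy (harmonic, 1 M), between the reactant and the product, each at its lowest located minimum.

Next, the geometry around the moving hydrogen, taking the carbon side to begin with. Starting from H6-C6 measuring 1.09 Å at the reactant end of the path, the saddle point has H6-C6 measuring 1.42 Å at the transition state. The forecast of 1.42 Å for H6-C6 proved exactly right, which counts as a hit.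

Then the oxygen side. The path runs to H6-O8 measuring 0.97 Å at the product end of the path, and the optimised saddle point has H6-O8 measuring 1.23 Å at the transition state. The forecast of 1.28 Å for H6-O8 proved 0.05 Å too long, which counts as a hit.

Before going on to electrons, a note on definitions for later me: the charges are IAO charges and the bond orders are of Wiberg's kind, in the IAO basis, at B3LYP-D3(BJ)/def2-SVP.

Charges, atom by atom, each beside its own starting value. The migrating atom appears as H6 with a charge of 0.17 e at the reactant end of the path and then as H6 with a charge of 0.27 e at the transition state. The methyl carbon has C6 with a charge of -0.40 e at the reactant end of the path and then C6 with a charge of -0.47 e at the transition state. The oxygen has O8 with a charge of -0.45 e at the reactant end of the path and then O8 with a charge of -0.45 e at the transition state.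

Bond orders at the saddle point, beginning with the two bonds to the moving hydrogen: the calculation has H6-C6 with a bond order of 0.42 and H6-O8 with a bond order of 0.44. Around the carbon frame come C6-C5 with a bond order of 1.37, C5-C9 with a bond order of 1.37 and C9-C7 with a bond order of 1.34. The carbonyl bond stands at C7-O8 with a bond order of 1.37.

How far has each bond come? H6-C6 has made 57% of its change in bond order, and H6-O8 has made 53% of its change in bond order. At the transition state, H6-C6 and H6-O8 are about equally far along. On average the two forming and breaking bonds stand at 55% of their change in bond order at the transition state. Along the path the bonds change in one stage.

As for where the saddle point stands along the path, the blind forecast that the transition state would be late does not hold: this is a central transition state.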